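`C=[C:2]([O:8]C)/[C:4](N)=[CH:3]\N`

Four atoms carry the whole change: C2, C4, C3 and O8, and at the saddle point they form a ring of four. What has to be known about them before any energy is asked for? The structures come first. The reactant is `C=[C:2]([O:8]C)/[C:4](N)=[CH:3]\N`, and in it the methoxy oxygen O8 sits on C2, while C3 is the hydrogen-bearing end of the double bond to C4. The product is `C=[C:2]=[C:4](N)[C@@H:3](N)[O:8]C`, where the same oxygen sits on C3. C3-O8 forms and C2-O8 breaks. C4-C3 drops to a single bond, and C2-C4 rises to a double bond, so that C2 ends as the middle carbon of an allene. The methoxy group has moved from C2 to C3 across C4.

Where do the geometries come from? The saddle point and the minima on both sides of it were optimised at B3LYP-D3(BJ)/def2-SVP in the gas phase; each other level named below is a single point on those structures. As for the convention, energies are given in electronic energy at B3LYP-D3(BJ)/def2-SVP in the gas phase, unless something else is named, and a barrier is counted from the minimum at the reactant end of the path.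

How does the barrier of this step depend on the level at which it is evaluated? Is the number of the optimisation level one that stands at the other three levels too? The sceptic asks for each change of level separately, beginning with the removal of the dispersion term. For that change, in electronic energy in the gas phase, the change from B3LYP-D3(BJ)/def2-SVP to B3LYP/def2-SVP//B3LYP-D3(BJ)/def2-SVP moves the barrier, counted from the minimum at the reactant end of the path, by 0.6 kcal/mol, which counts as about the same. What happens on going to the next level, with another basis set as well? Here, in electronic energy in the gas phase, the change from B3LYP-D3(BJ)/def2-SVP to M06-2X/def2-TZVP//B3LYP-D3(BJ)/def2-SVP raises the barrier, counted from the minimum at the reactant end of the path, by 5.5 kcal/mol. One level remains to be asked about. For it, in electronic energy in the gas phase, the change from B3LYP-D3(BJ)/def2-SVP to ωB97M-V/def2-TZVP//B3LYP-D3(BJ)/def2-SVP moves the barrier, counted from the minimum at the reactant end of the path, by 0.9 kcal/mol, which counts as about the same.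

Shifts alone leave open how high the barrier itself stands. What is its value at each of the four levels, in the order just taken? In the calculation, with the saddle point and the minima on both sides kept as optimised at B3LYP-D3(BJ)/def2-SVP, the barrier in electronic energy above the minimum at the reactant end of the path in the gas phase comes to 72.5 kcal/mol at B3LYP-D3(BJ)/def2-SVP, 72.0 kcal/mol at B3LYP/def2-SVP, 78.1 kcal/mol at M06-2X/def2-TZVP and 73.5 kcal/mol at ωB97M-V/def2-TZVP.

What of the energy between the two ends of the path? The optimisation level gives a reaction energy of 14.7 kcal/mol in electronic energy between the minima at the two ends of the path at B3LYP-D3(BJ)/def2-SVP in the gas phase. Taking away the dispersion term yields a reaction energy of 13.7 kcal/mol in electronic energy between the minima at the two ends of the path at B3LYP/def2-SVP//B3LYP-D3(BJ)/def2-SVP in the gas phase. The third level returns a reaction energy of 12.5 kcal/mol in electronic energy between the minima at the two ends of the path at M06-2X/def2-TZVP//B3LYP-D3(BJ)/def2-SVP in the gas phase. The fourth level has a reaction energy of 11.9 kcal/mol in electronic energy between the minima at the two ends of the path at ωB97M-V/def2-TZVP//B3LYP-D3(BJ)/def2-SVP in the gas phase.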